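`[CH3:7][OH:8].C1CC1[CH:1]=[O:3]>>[CH2:7]=[O:8].C1CC1[CH2:1][OH:3]`

`[CH3:7][OH:8].CC(C)[CH:1]=[O:3]>>[CH2:7]=[O:8].CC(C)[CH2:1][OH:3]`

Taken from left to right as drawn, the one reaction is an uncatalysed transfer of two hydrogens from an alcohol to a carbonyl group and so is the other.

The single change between the two reactions is the group on C1: a cyclopropyl group in the cyclopropyl member, an isopropyl group in the isopropyl member. The left-hand side of each holds methanol, with C7 carrying H7 and O8 carrying H8, and an aldehyde whose carbonyl group is C1 and O3. The right-hand side holds formaldehyde, with C7 and O8, and a primary alcohol, with C1 now a methylene carbon bearing O3. In both members H7-C1 and H8-O3 are new bonds, H7-C7 and O8-H8 are lost, C7-O8 rises to a double bond and C1-O3 drops to a single bond. On the left-hand side the changed group sits on C1, the carbonyl carbon; on the right-hand side it sits on C1 again, the carbon that carries H7 and the hydroxyl oxygen O3. C7 and O8 stand in the other molecule on each side.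

Reactants and products keep their gas-phase structures, and the solvent model is applied to these in a single-point calculation; right-hand side less left-hand side, taken between the separate, relaxed molecules of the two sides: that is either member's reaction energy; the four reaction energies are electronic energies, computed at B3LYP-D3(BJ)/def2-SVP; which member has the lower, that is the more negative, reaction energy is said only for differences above 1.0 kcal/mol.

The reaction energies in the gas phase are 8.0 kcal/mol (the cyclopropyl member) and 5.2 kcal/mol (the isopropyl member); the two differ by 2.8 kcal/mol, with the isopropyl member the lower.

For the reaction energy in a conductor-like polarizable continuum model of toluene the calculation returns 8.3 kcal/mol for the cyclopropyl member and 5.5 kcal/mol for the isopropyl member: the isopropyl member is lower in reaction energy by 2.8 kcal/mol.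

Run the isopropyl member's reaction forwards and the cyclopropyl member's backwards, on paper: the energy of that exchange is the isopropyl member's reaction energy less the cyclopropyl member's.

Between the gas phase and the conductor-like model of toluene the shifts in reaction energy are +0.3 kcal/mol for the cyclopropyl member, +0.3 kcal/mol for the isopropyl member; the difference is -2.8 kcal/mol both times: unchanged to the tenth.

For 242 pairs from 215 reactions of the class, one reaction energy shifts by 0.5 kcal/mol and a pair's difference by 0.3 kcal/mol (median sizes); in eight pairs out of ten the difference changes by 0.6 kcal/mol at most; a lower member is named in the gas phase in 153 pairs; in the conductor-like model of toluene that member stays lower in 146, gives way in none, and the call is too close in 7; that count includes this pair.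

For one more pair from the class, the difference in the gas phase is kept as the estimate in the conductor-like model of toluene, with 0.6 kcal/mol either way covering eight cases out of ten; the lower member stays the lower in 146 of 153 pairs that can be ranked; for a single reaction energy the median shift is 0.5 kcal/mol, above the difference's 0.3 kcal/mol yet under two times that; what is measured is the change of medium, not the error of the continuum model.

The rule holds exactly here: the difference is the same to the tenth at both settings; in the gas phase as in the conductor-like model of toluene, the lower reaction energy belongs to the isopropyl member.

How often such an estimate holds was counted on some computed cases of the class; for further cases it may hold less often.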